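`CCC[C:5]1=[C:4](OC)[CH2:3][N:9]=[N:8][CH2:1]1>>CCC[C:5]([C:4](OC)=[CH2:3])=[CH2:1].[N:9]#[N:8]`

`CCC(=O)[C:5]1=[C:4](OC)[CH2:3][N:9]=[N:8][CH2:1]1>>CCC(=O)[C:5]([C:4](OC)=[CH2:3])=[CH2:1].[N:9]#[N:8]`

The pair shown is made of two reactions of a single class: from left to right as drawn, a retro-Diels-Alder loss of dinitrogen from a 3,6-dihydropyridazine to a diene each time.

Same in both the propyl member and the propanoyl member: the left-hand side is one molecule, a six-membered ring running C1, C5, C4, C3, N9, N8 and back to C1, with a methoxy group on C4. The right-hand side is two molecules: an open-chain diene, and dinitrogen made of N8 and N9. Bonds gone, same two in each reaction: C3-N9 breaks and C1-N8 breaks. No bond on the right joins atoms that were unbonded on the left. What the right-hand side has instead is changed bond orders as drawn: C3-C4 rises to a double bond, C5-C1 rises to a double bond and N8-N9 rises to a triple bond, while C4-C5 drops to a single bond. Now the one group that differs. It stands on C5: a propyl group in the propyl member, a propanoyl group, attached through its carbonyl carbon, in the propanoyl member. It is on C5 on both sides of each reaction. Note that C5 is itself an atom whose bonds change, being an end of C4-C5 and of C5-C1. C1, the carbon of C1-N8, is next to C5; C3, the carbon of C3-N9, is two bonds from it.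

Right-hand side less left-hand side, taken between the separate, relaxed molecules of the two sides: that is either member's reaction energy; which member has the lower, that is the more negative, reaction energy is said only for differences above 1.0 kcal/mol; the four reaction energies are computed at B3LYP-D3(BJ)/def2-SVP for the gas phase; the same structures, optimised at B3LYP-D3(BJ)/def2-SVP, are used for both kinds of energy, and the harmonic frequencies come from that level; each free energy is that of ideal gases at 1 atm and 298.15 K; two product molecules have more free motion than the one reactant had, and only the free energy counts that gain of entropy.

In electronic energy the reaction energy of the propyl member is -33.9 kcal/mol and that of the propanoyl member -28.6 kcal/mol: the propyl member is lower in reaction energy by 5.3 kcal/mol.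

For the reaction energy in free energy the calculation returns -47.6 kcal/mol for the propyl member and -43.7 kcal/mol for the propanoyl member, so that the propyl member lies 3.9 kcal/mol lower.

On paper, the propanoyl member's reaction forwards and the propyl member's backwards add up to an exchange, whose energy is the propanoyl member's reaction energy less the propyl member's.

On going from electronic energy to free energy the reaction energy of the propyl member shifts by -13.7 kcal/mol, the one of the propanoyl member by -15.1 kcal/mol; the difference was +5.3 kcal/mol and becomes +3.9 kcal/mol: a change of 1.4 kcal/mol.

In this class, where 315 pairs of 253 reactions are counted, this change of the kind of energy shifts a reaction energy by 14.8 kcal/mol and the difference within a pair by 0.4 kcal/mol, median sizes; in eight pairs out of ten the difference changes by at most 0.8 kcal/mol; of 240 pairs with a lower member in electronic energy, that member is still the lower in free energy in 216, the other one in none, and the call is too close in 24; this pair is part of that count.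

In the case of one more pair from this class, carry the difference in electronic energy over unchanged; eight times out of ten the difference in free energy lies within 0.8 kcal/mol of that; the lower member stays the lower in 216 of 240 pairs that can be ranked; single reaction energies are shifted at least twice as much, 14.8 kcal/mol against 0.4 kcal/mol in the median; what is measured is the change of the kind of energy, not the error of the harmonic treatment.

Carried over unchanged, this pair's difference would be off by 1.4 kcal/mol, outside the 0.8 kcal/mol allowed; the ranking is the same both times: the propyl member lies lower in electronic energy and in free energy.

How often such an estimate holds was counted on some computed cases of the class; for further cases it may hold less often.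

B3LYP-D3(BJ)/def2-SVP puts the electronic reaction energies too high: on the same geometries ωB97M-V/def2-TZVP gives -39.6 kcal/mol for the propyl member and -36.3 kcal/mol for the propanoyl member.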